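`CCC[C@@H:2]([CH2:6]C)[N+:5](C)(C)[O-:9]`

An amine oxide group sits on C2 in `CCC[C@@H:2]([CH2:6]C)[N+:5](C)(C)[O-:9]>>CCC/[CH:2]=[CH:6]/C.C[N:5](C)[OH:9]`: the left side is the single molecule `CCC[C@@H:2]([CH2:6]C)[N+:5](C)(C)[O-:9]`, and the right side holds two molecules, the alkene `C/[CH:6]=[CH:2]/CCC` and the hydroxylamine `C[N:5](C)[OH:9]`. The step drawn here, read from left to right, is a Cope elimination. C2 is a stereocentre as drawn, a secondary carbon of a six-carbon chain, and it carries a propyl group beside the amine oxide group. Next to it lies C6, a methylene carbon that carries a methyl group and the named hydrogen H6. The formal charges of the reactant stand on N5, positive, and on O9, negative. Two bonds break and one forms. C2-N5 breaks, which parts the chain from the nitrogen. H6-C6 breaks as well, and H6-O9 forms, a new bond between two atoms that both belong to the one reactant molecule. C6-C2 rises to a double bond. The chain leaves as a hexene whose double bond joins C2 and C6, with the propyl group on C2 and the methyl group on C6 drawn trans across it. C2 is no stereocentre on the product side. The second product is dimethylhydroxylamine, with H6 as the hydrogen of its hydroxyl group, and neither product carries a formal charge. Both reaction energies are taken between the separate, relaxed molecules of the two sides, the reactant side's energy being taken off the product side's; everything here is at B3LYP-D3(BJ)/def2-SVP in the gas phase, the geometries and harmonic frequencies too; in this class one molecule becomes two; 298.15 K, every species an ideal gas at 1 atm; the entropy term means minus the temperature times the entropy of the product side less that of the reactant side, so lost entropy shows as a plus. In electronic energy the reaction energy is 2.0 kcal/mol, in free energy -15.4 kcal/mol: this step's correction comes to -17.4 kcal/mol. One molecule ends as two, so vibration has turned into free motion: the entropy term alone comes to -14.3 kcal/mol; the remaining -3.1 kcal/mol of the correction comes from zero-point energy and thermal enthalpy. Whatever the class, over 8,900 computed steps in which one molecule becomes two, the largest with 27 non-hydrogen atoms, the median of the corrections is -15.2 kcal/mol and four in five fall between -17.1 kcal/mol and -13.4 kcal/mol; so the rule by the count of molecules reads, for a step of no known class: its electronic reaction energy less 15.2 kcal/mol, with 1.9 kcal/mol as the margin. That margin comes from the steps counted, most of which lose a small molecule, and does not hold for every class: many steps that split a molecule take off about 18 kcal/mol. Within the class, over 86 counted steps, the correction has its median at -17.2 kcal/mol; -18.5 kcal/mol to -16.3 kcal/mol holds four of five; this step lies inside that range. For a further step of the class: take 17.2 kcal/mol off its electronic reaction energy to obtain the one in free energy; margin 1.3 kcal/mol, that range's farthest reach from its median, which covers at least four in five of the counted steps; what the margin covers is the correction's spread, not the error of a reaction energy. The rule by the count of molecules, worked on this step, gives -13.2 kcal/mol where the calculation has -15.4 kcal/mol: 2.2 kcal/mol apart, outside that rule's margin of 1.9 kcal/mol. The class's rule yields 2.0 kcal/mol less 17.2 kcal/mol, that is -15.2 kcal/mol, and leaves 0.2 kcal/mol to the computed -15.4 kcal/mol: inside the class's margin of 1.3 kcal/mol; the nearer estimate is the class's.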